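The bonds to make and break stand in `Clc1ccc(-[c:2]2nc[cH:3][n:9][n:4]2)cc1.CCO[C:7]#[CH:8]>>CCO[c:7]1[cH:3]cn[c:2](-c2ccc(Cl)cc2)[cH:8]1.[N:9]#[N:4]`: C2-C8 and C3-C7 form, C2-N4 and N9-C3 break. Partner A is `Clc1ccc(-[c:2]2nc[cH:3][n:9][n:4]2)cc1`, which bears C2, C3, N4 and N9, and partner B is `[CH:8]#[C:7]OCC`, which bears C7 and C8. The step drawn here, read from left to right, is a Diels-Alder reaction of a triazine or pyridazine with an alkyne in which dinitrogen leaves in the same kinetic step. From the saddle point the path followed at this level leads down to the aromatic ring and dinitrogen and passes the bicyclic adduct's geometry without stopping at a minimum.

Let us walk round the reacting atoms on the board. Partner A is built on a six-membered ring. C2 and C3 stand opposite each other in it; C2 carries the chlorophenyl ring and C3 carries a hydrogen. N4 and N9 are bonded to each other, and they leave the ring as dinitrogen. On partner B, C7 carries the ethoxy group and C8 carries a hydrogen. In the product C7 is bonded to C3 and C8 to C2, so the ethoxy group and the chlorophenyl ring end up on the new ring.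

Now we have questions for the board. How long are the four bonds at the saddle point? Have the breaking bonds begun to stretch while the new ones are still open? Where between the two ends of the path does the saddle point lie? Which partner gives electrons? And how high is the climb?

We start with the geometry. The optimised structure has 2.24 Å for C2-C8 and 2.09 Å for C3-C7 and 1.39 Å for C2-N4 and 1.38 Å for N9-C3 at the transition state. We set the two ring bonds beside their starting values: a C2-N4 distance of 1.34 Å at the reactant end of the path and an N9-C3 distance of 1.33 Å.

To ask how far each bond has come we need a scale: the bond orders are of Wiberg's kind, in the IAO basis and the charges are IAO charges, at B3LYP-D3(BJ)/def2-SVP. On the new bonds, C2-C8 stands at 22% of its change in bond order at the transition state, and C3-C7 stands at 27% of its change in bond order. On the ring bonds, C2-N4 stands at 14% of its change in bond order, and N9-C3 stands at 16% of its change in bond order. N9-C3 and C2-N4 are about equally far along at the transition state. The bond between N4 and N9 appears in the structure as N4-N9 with a bond order of 1.64 at the transition state. On average the four forming and breaking bonds stand at 20% of their change in bond order, and this is an early transition state. As for the sequence, along the path C2-C8 changes before C2-N4, and along the path N9-C3 lags behind C3-C7. What does the path look like between its two ends? The path runs in two stages through a single transition state, with no minimum between them.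

We return to the orbitals and the flow of charge. The gap from the HOMO of partner B to the LUMO of partner A at B3LYP-D3(BJ)/def2-SVP, 4.3 eV, is smaller than the gap from the HOMO of partner A to the LUMO of partner B at B3LYP-D3(BJ)/def2-SVP, 7.9 eV, and partner B has given up 0.04 e of charge at the transition state.

That leaves the climb. The setting, unless another is named: electronic energy, ωB97X-D/def2-TZVP//B3LYP-D3(BJ)/def2-SVP, the gas phase, with a barrier measured from the complex of the two partners. For the saddle point, the calculation gives a barrier of 30.2 kcal/mol at ωB97X-D/def2-TZVP//B3LYP-D3(BJ)/def2-SVP in the gas phase, in electronic energy, above the complex of the two partners. Where does the step end? Next comes a -105.4 kcal/mol reaction energy at ωB97X-D/def2-TZVP//B3LYP-D3(BJ)/def2-SVP in the gas phase, in electronic energy, between the minima at the two ends of the path.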